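The case begins with the structures as drawn: `CC(C)[C:3]([C:8](C)=[O:4])=[C:2]=[O:10].C[C:1](C(F)(F)F)=[O:7]>>CC(C)[C:3]1=[C:8](C)[O:4][C@@:1](C)(C(F)(F)F)[O:7][C:2]1=[O:10]`. On the ketene side, C3 carries an isopropyl group and stands between two carbons. One is C2, the ketene carbon, doubly bound to O10 and to C3. The other is C8, the carbon of an acetyl group, which bears a methyl group and the oxygen O4. In the partner, C1 carries a methyl group and a trifluoromethyl group and is doubly bound to O7. As drawn, from left to right, this step is a [4+2] cycloaddition of an alpha-oxoketene with a carbonyl compound to a 1,3-dioxin-4-one.

Two bonds form, O4-C1 and C2-O7. In the drawing C8-C3 rises to a double bond, O4-C8 drops to a single bond, C3-C2 drops to a single bond, and C1-O7 drops to a single bond. The product as drawn holds a six-membered ring with two oxygens in it. In that ring C1 stands between O4 and O7 with its methyl and trifluoromethyl groups, and C2 bears O10 as a carbonyl oxygen next to O7. The isopropyl group remains on C3 and the methyl group on C8, and these two ring carbons are now joined by the double bond.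

The drawing settles which atoms end up joined. Where the transition state lies and how high it stands remain open, as does the timing of the two new bonds, and for these the discussion turns to the calculation. The level is B3LYP-D3(BJ)/def2-SVP in the gas phase and the energies are given in electronic energy, unless something else is named; a barrier is counted from the complex of the two partners. The bond orders are of Wiberg's kind, in the IAO basis.

Where on the path does the transition state lie? The transition state comes at 41% of the stretch of the path in which the bonds change. Judged by how far the bond changes have come, the transition state is early. The atoms to watch there are O4 and C1, and C2 and O7. 41% into the stretch of the path in which the bonds change, the electronic energy at B3LYP-D3(BJ)/def2-SVP in the gas phase stands at 7.0 kcal/mol above the complex of the two partners; O4-C1 is 2.03 Å long (bond order 0.24), C2-O7 is 2.08 Å long (0.21). For the height of this saddle point, the calculation finds a barrier of 7.0 kcal/mol in electronic energy above the complex of the two partners at B3LYP-D3(BJ)/def2-SVP in the gas phase. Beside it stands a barrier of 10.6 kcal/mol in electronic energy above the complex of the two partners at ωB97M-V/def2-TZVP//B3LYP-D3(BJ)/def2-SVP in the gas phase.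

Do O4-C1 and C2-O7 change together, or one after the other? Along the path O4-C1 and C2-O7 change together. Along the path the bonds change in one stage. How do the two new bonds stand against each other at the transition state? O4-C1 and C2-O7 are about equally far along at the transition state. And where does each bond reach the halfway mark of its change? O4-C1 reaches half of its change at 60% of the stretch of the path in which the bonds change, and C2-O7 reaches half of its change at 64% of that stretch.

Then the bonds to read are again O4-C1 and C2-O7. 100% into the stretch of the path in which the bonds change, the electronic energy at B3LYP-D3(BJ)/def2-SVP in the gas phase stands at 19.9 kcal/mol below the complex of the two partners; O4-C1 is 1.44 Å long (bond order 0.89), C2-O7 is 1.42 Å long (0.91). The point at 100% of that stretch is not the path's end: its energy stands 5.9 kcal/mol above the minimum at the product end of the path. The step as a whole has a reaction energy in electronic energy between the minima at the two ends of the path at B3LYP-D3(BJ)/def2-SVP in the gas phase that comes to -25.8 kcal/mol.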